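Which bonds have to be made and broken in `C[NH:5][CH2:3][NH:8]N.[H]/[N:4]=[N:2]\[H]>>C[NH:5][NH:2][NH2:4].N[N:8]=[CH2:3]`? N4-H8 and N2-N5 form; H8-N8 and N5-C3 break. C3-N8 rises to a double bond and N2-N4 drops to a single bond. Read from the drawn structures, H8 passes from N8 to N4, and N5 leaves C3 for N2. Going round N2, N4, H8, N8, C3 and N5, the reacting atoms form a ring of six atoms at the saddle point.

A sceptic asks next where that saddle point comes from. It and the minima on both sides were optimised at B3LYP-D3(BJ)/def2-SVP in the gas phase; B3LYP/def2-SVP and M06-2X/def2-TZVP are single points on those geometries. A barrier here is therefore always a barrier at a named level. What has to be known? How high is the barrier at the level of the geometries? What do the two single-point levels give on the same structures? How large is each gap, and in which direction?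

Energies are given in electronic energy at B3LYP-D3(BJ)/def2-SVP in the gas phase, unless something else is named, and a barrier is counted from the separated molecules. Start with the level that found the geometries. The calculation gives a 40.4 kcal/mol barrier in electronic energy above the separated molecules at B3LYP-D3(BJ)/def2-SVP in the gas phase. The next level brings a 45.6 kcal/mol barrier in electronic energy above the separated molecules at B3LYP/def2-SVP//B3LYP-D3(BJ)/def2-SVP in the gas phase. The last level brings a 50.1 kcal/mol barrier in electronic energy above the separated molecules at M06-2X/def2-TZVP//B3LYP-D3(BJ)/def2-SVP in the gas phase.

Does the energy between the two sides also depend on the level? The level of the geometries has a reaction energy of 1.5 kcal/mol in electronic energy between the separate, relaxed molecules of the two sides at B3LYP-D3(BJ)/def2-SVP in the gas phase. The next entry is a reaction energy of 0.8 kcal/mol in electronic energy between the separate, relaxed molecules of the two sides at B3LYP/def2-SVP//B3LYP-D3(BJ)/def2-SVP in the gas phase. The last is a reaction energy of 4.1 kcal/mol in electronic energy between the separate, relaxed molecules of the two sides at M06-2X/def2-TZVP//B3LYP-D3(BJ)/def2-SVP in the gas phase.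

That leaves the gaps in the barrier, taken in the same order of levels. Set against B3LYP-D3(BJ)/def2-SVP, B3LYP/def2-SVP//B3LYP-D3(BJ)/def2-SVP raises the barrier, counted from the separated molecules, by 5.2 kcal/mol, both in electronic energy in the gas phase. For the last level, set against B3LYP-D3(BJ)/def2-SVP, M06-2X/def2-TZVP//B3LYP-D3(BJ)/def2-SVP raises the barrier, counted from the separated molecules, by 9.7 kcal/mol, both in electronic energy in the gas phase.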